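What has to happen to the bonds in `C[CH:7]([NH:6][N:8]=O)[CH3:9]>>[H]/[N:6]=[CH:7]/C.O=[N:8][CH3:9]`, and how high is the barrier of that step?

Take the bonds one at a time: C9-N8 has to be made, while C7-C9 and N6-N8 have to be broken. In this step a carbon-nitrogen bond forms, a carbon-carbon bond breaks, a nitrogen-nitrogen bond breaks and a carbon-nitrogen single bond becomes a double bond; the steps of its class, steps that start from one molecule, taken from a public data set and computed anew, all share this pattern of bonds between the same elements. The sorting looks at the changing bonds and at which of them share an atom, at nothing beyond in the molecule; the members hold up to 9 non-hydrogen atoms.

Now look at the reactant, one open-chain molecule. C7 bears one hydrogen, an unlabelled methyl group, the methyl carbon C9 and the nitrogen N6. N6 bears one hydrogen and joins C7 to N8. N8 carries a double bond to oxygen, so the chain from C7 ends in a nitroso group. Four atoms do the reacting: C7, N6, N8 and C9. At the saddle point they form a ring of four atoms. The step ends in two molecules. C7-N6 rises to a double bond, which gives an imine whose C7 bears one hydrogen and the unlabelled methyl group and whose N6 bears one hydrogen. The other molecule is nitrosomethane, in which N8 bears the oxygen and the methyl group of C9.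

The two barriers told here count from the minimum at the reactant end of the path; in this class one molecule passes through the saddle point; all at B3LYP-D3(BJ)/def2-SVP in the gas phase, the geometries and harmonic frequencies too. Vibrations keep half a quantum each even at absolute zero: the zero-point energy; its change on the way to the saddle point goes into the barrier. The electronic barrier of this step, 76.1 kcal/mol, becomes 72.6 kcal/mol with zero-point energy: the correction amounts to -3.5 kcal/mol. 55 steps of the class are counted: their median correction is -3.0 kcal/mol, and four of five run from -3.9 kcal/mol to -1.9 kcal/mol; this step's correction lies inside that range. Taking 3.0 kcal/mol off the electronic barrier of each of these steps gave the one with zero-point energy to within 1.1 kcal/mol in at least four cases in five: the margin to keep. Tried on this step: 76.1 kcal/mol with 3.0 kcal/mol taken off comes to 73.1 kcal/mol; the calculation gives 72.6 kcal/mol: 0.5 kcal/mol off, inside the margin.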